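Look at the open chain first: `N/[CH:3]=[C:2](N)/[CH:4]=[N:9]\O`. You see four reacting atoms in a row, C3, C2, C4 and N9. C3 carries an amino group and a hydrogen, C2 carries a second amino group, C4 carries only a hydrogen, and N9 bears a hydroxyl group. The chain is drawn with two double bonds. Now the product, `N[CH:3]1[N:9](O)[CH:4]=[C:2]1N`. The drawn molecule holds a ring of four atoms, with both amino groups and the hydroxyl group still on the atoms that bore them.

Which bonds must change? C3-N9 forms, and that closes the ring. C2-C3 drops to a single bond. C2-C4 rises to a double bond. C4-N9 drops to a single bond.

What would you expect from the drawings alone? A forecaster who saw only the structures expected the amino-bearing carbon end to push electrons toward the nitrogen terminus. The forecaster reasoned that this polar help should bring the barrier down. It reasoned that the small ring with its double bond should be costly, and that the closure would run up in energy. The forecaster concluded that the transition state should look like the ring. The forecaster pictured the new bond and the shift of the double bonds as one motion, with no intermediate expected along the way.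

Now walk the path with me. Two conventions come at the start: what follows is electronic energy at B3LYP-D3(BJ)/def2-SVP in the gas phase wherever nothing else is named, with each barrier counted from the minimum at the reactant end of the path, and bond orders are Wiberg bond orders in the IAO basis.

Where do the two chain ends stand at the start of the stretch? Watch the distance between them: 1% into the stretch of the path in which the bonds change, the electronic energy at B3LYP-D3(BJ)/def2-SVP in the gas phase stands at 32.3 kcal/mol above the minimum at the reactant end of the path; C3-N9 is 2.54 Å long (bond order 0.11).

Next question: where does the top lie? In the calculation, the transition state comes at 47% of the stretch of the path in which the bonds change. On its position, the blind forecast that the transition state would be late does not hold: judged by how far the bond changes have come, the transition state is central.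

How high is that top? The climb comes out as a 50.4 kcal/mol barrier in electronic energy above the minimum at the reactant end of the path at B3LYP-D3(BJ)/def2-SVP in the gas phase. A second energy on the same geometry yields a 51.2 kcal/mol barrier in electronic energy above the minimum at the reactant end of the path at ωB97M-V/def2-TZVP//B3LYP-D3(BJ)/def2-SVP in the gas phase. As for the height, the blind forecast of 38.0 kcal/mol for the barrier in electronic energy above the minimum at the reactant end of the path at B3LYP-D3(BJ)/def2-SVP in the gas phase came out 12.4 kcal/mol too low.

Move on past the top and look again at the ring-closing contact. There, 77% into the stretch of the path in which the bonds change, the electronic energy at B3LYP-D3(BJ)/def2-SVP in the gas phase stands at 40.9 kcal/mol above the minimum at the reactant end of the path; C3-N9 is 1.89 Å long (bond order 0.72).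

One question is left: how many stages does the path have? The blind forecast that the path would run in one stage holds: the path has a single stage.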